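In `CCC(C)(C)[CH:3]=[O+:1][BH3-:6]>>CCC(C)(C)[CH2:3][O:1][BH2:6]`, the carbon C3 carries one hydrogen and a quaternary carbon, and that quaternary carbon bears two methyl groups and an ethyl group. O1 is doubly bonded to C3 and singly bonded to B6, and it carries the positive formal charge. B6 carries three hydrogens, H6 among them, and the negative formal charge. The reactant is the adduct of borane with an aldehyde, joined through the carbonyl oxygen O1, and this places H6 two bonds from O1 and three bonds from C3. In the reaction, H6 passes from boron to carbon: B6-H6 breaks, H6-C3 forms, and C3-O1 drops to a single bond. The product carries no formal charges: C3 now bears two hydrogens as a methylene group, O1 links this carbon to B6, and B6 now bears two hydrogens.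

Of this reaction's class 33 reactions are computed by us and summarised on a card (the numbers of one class's reactions, counted together); each is, as drawn, a hydride shift from boron to carbon in the Lewis adduct of a borane and a carbonyl compound; all of them start from the adduct of an aldehyde whose formyl group stands on a saturated carbon or an aromatic ring, or a ketone, and borane or dimethylborane, and have their barrier counted from that adduct, not from the free reactants. Electronic energies throughout, at ωB97M-V/def2-TZVP//B3LYP-D3(BJ)/def2-SVP in the gas phase; barriers are measured from the minimum at the reactant end of the path. On the card the middle eight tenths of the barriers run from 10.3 kcal/mol to 14.2 kcal/mol, around a median of 13.2 kcal/mol. With each member left out in turn, the median of the others misses its barrier by 1.3 kcal/mol on the mean and comes within two kcal/mol for 82% of them. The other members' median gives this reaction 13.0 kcal/mol. Computed, this reaction's barrier comes to 13.9 kcal/mol. Among the card's barriers this one lies inside the span that holds eight of ten. The estimate came out 0.9 kcal/mol too low, a miss smaller than the card's mean error of 1.3 kcal/mol. At the saddle point, eight of ten of the card's reactions show H6-C3 at 1.92 Å to 2.11 Å; estimate 1.98 Å, calculation 2.09 Å; eight of ten of the card's reactions show B6-H6 at 1.24 Å to 1.26 Å; estimate 1.25 Å, calculation 1.24 Å.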